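Look at the drawing first: `COC(=O)[C:9]1=[CH:8][CH:2]=[CH:1][CH2:7][S:6]1>>COC(=O)[C:9](/[CH:8]=[CH:2]\[CH:1]=[CH2:7])=[S:6]`. The ring has six atoms, one of them a sulfur. S6 is bonded to the saturated carbon C7 on one side and to C9 on the other. On C9 you find the methoxycarbonyl group, an ester group, and C8 is its neighbour in the ring. The second member of the pair is `COc1ccccc1C1=CC=CCS1`, where the same carbon carries a 2-methoxyphenyl group instead. Nothing else differs between the two.

What has to happen to these rings? S6-C7 breaks and the ring opens to a chain. C7 ends up as a methylene end. C1-C7 and C2-C8 rise to double bonds, while C1-C2 and C8-C9 drop to single bonds. S6-C9 rises to a double bond, and this gives a thiocarbonyl group. The group we vary therefore sits directly on a carbon of that new double bond, right next to the sulfur that loses C7.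

What would you expect from the structures alone? The forecaster reasoned that the thiocarbonyl developing at the transition state would be polarized, with carbon partly positive. It argued that an aryl ring should stabilize such a carbon as a pi donor. It thought that conjugation between ring and thiocarbonyl would grow along the path. It reasoned that the ester group would withdraw electron density from C9 and would make that carbon less comfortable. The forecaster concluded that the 2-methoxyphenyl member would open more easily. The forecaster also judged how wide the gap between the two barriers would be. It reasoned that a single terminal carbon and an aryl ring partly twisted by its ortho methoxy group would limit that gap.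

The setting, unless another is named: electronic energy, ωB97M-V/def2-TZVP//B3LYP-D3(BJ)/def2-SVP, the gas phase; a barrier is measured from the reactant at its lowest located minimum. Take the direction first: the blind forecast that the 2-methoxyphenyl member would have the lower barrier holds: the barrier in electronic energy above the reactant at its lowest located minimum at ωB97M-V/def2-TZVP//B3LYP-D3(BJ)/def2-SVP in the gas phase for the 2-methoxyphenyl member, 33.1 kcal/mol, is lower than that for the methoxycarbonyl member, 35.8 kcal/mol. On the width of the gap, the blind forecast of 2.0 kcal/mol for the gap by which the 2-methoxyphenyl member would lie below the other, both barriers taken in electronic energy above the reactant at its lowest located minimum at ωB97M-V/def2-TZVP//B3LYP-D3(BJ)/def2-SVP in the gas phase, came out 0.7 kcal/mol too small, which counts as a hit. Read from one member to the other, the barrier in electronic energy above the reactant at its lowest located minimum at ωB97M-V/def2-TZVP//B3LYP-D3(BJ)/def2-SVP in the gas phase of the 2-methoxyphenyl member lies 2.7 kcal/mol below that of the methoxycarbonyl member.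

Now step inside each transition state. Which bond do you ask about? Start with the one that breaks, S6-C7. Bond orders are Wiberg bond orders in the IAO basis, at B3LYP-D3(BJ)/def2-SVP. The share of its change in bond order that S6-C7 has made at the transition state of the methoxycarbonyl member, 77%, and that at the transition state of the 2-methoxyphenyl member, 75%, are about the same. And the position of the saddle point on the path? The transition state is late in both members.

Where does the step end? The reaction energy in electronic energy between the reactant and the product, each at its lowest located minimum at ωB97M-V/def2-TZVP//B3LYP-D3(BJ)/def2-SVP in the gas phase for the methoxycarbonyl member, 25.3 kcal/mol, is higher than that for the 2-methoxyphenyl member, 18.7 kcal/mol. What about the method that produced the geometries? The barrier in electronic energy above the reactant at its lowest located minimum at B3LYP-D3(BJ)/def2-SVP in the gas phase for the 2-methoxyphenyl member, 26.3 kcal/mol, is lower than that for the methoxycarbonyl member, 28.5 kcal/mol.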